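`CC(C)(C)[N:6]=[N+:9]=[N-:4].N#C[C:3](C#N)=[CH2:1]`

Five atoms make up the ring in which the bonds change: N6, N9 and N4 of the azide chain, and C3 and C1 of the alkene. Count them off the structures and trust nothing else yet. The reaction as drawn is `CC(C)(C)[N:6]=[N+:9]=[N-:4].N#C[C:3](C#N)=[CH2:1]>>CC(C)(C)[N:6]1[N:9]=[N:4][CH2:1][C:3]1(C#N)C#N`. As drawn, from left to right, this step is a 1,3-dipolar cycloaddition of an azide to an alkene.

Read the drawing atom by atom. N6 carries the tert-butyl group and stands at one end of the chain. N4 stands at the other end with a formal negative charge, and N9, between them, has a formal positive charge. C3 carries both cyano groups, and C1 is a methylene end. In the reactants neither C1 nor C3 has a bond to nitrogen; in the drawn product each has one. So two bonds form, N6-C3 and N4-C1, and a five-membered ring closes. C3-C1 drops to a single bond, and N6-N9 drops to a single bond. The tert-butyl group stays on N6 and the cyano groups stay on C3, on both sides of the arrow.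

That much the drawing settles, and it settles nothing more. It shows two ends and says nothing of the stretch between them. Two conventions are needed to go further. Throughout, unless something else is named, barriers are counted from the complex of the two partners and given in electronic energy, in the gas phase, at B3LYP-D3(BJ)/def2-SVP. Also, by bond order is meant the Wiberg bond order in the IAO basis.

Where on the path does the transition state lie? The transition state lies at 45% of the stretch of the path in which the bonds change. Is that an early point or a late one? Judged by how far the bond changes have come, the transition state is early. How long are N4-C1 and N6-C3 at that saddle point, and what bond orders do they carry? At 45% of the stretch of the path in which the bonds change, the electronic energy at B3LYP-D3(BJ)/def2-SVP in the gas phase is 17.9 kcal/mol above the complex of the two partners, with N6-C3 at 2.28 Å (bond order 0.26), N4-C1 at 1.85 Å (0.54). And how high is this saddle point, counted properly? The calculation gives a barrier that comes to 17.9 kcal/mol above the complex of the two partners, in electronic energy at B3LYP-D3(BJ)/def2-SVP in the gas phase. Beside it stands a barrier that comes to 22.1 kcal/mol above the complex of the two partners, in electronic energy at ωB97M-V/def2-TZVP//B3LYP-D3(BJ)/def2-SVP in the gas phase.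

Do N4-C1 and N6-C3 change as a pair, or does one wait for the other? Along the path N6-C3 lags behind N4-C1. By how much, measured along the stretch? N4-C1 has made half of its change by 44% of the stretch of the path in which the bonds change, and N6-C3 has made half of its change by 67% of that stretch. The path runs in one stage.

What do N6-C3 and N4-C1 look like beyond the saddle point? At 75% of the stretch of the path in which the bonds change, the electronic energy at B3LYP-D3(BJ)/def2-SVP in the gas phase is 10.1 kcal/mol above the complex of the two partners, with N6-C3 at 1.95 Å (bond order 0.58), N4-C1 at 1.53 Å (0.91). At 75% of that stretch the path is not yet at its end: the energy there lies 19.6 kcal/mol above the minimum at the product end of the path. For the step, the calculation finds a reaction energy that comes to -9.5 kcal/mol between the minima at the two ends of the path, in electronic energy at B3LYP-D3(BJ)/def2-SVP in the gas phase.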